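`C1C[N+:8]([O-:7])=[CH:3]C1.C/[CH:9]=[CH:2]/[N+](=O)[O-]`

Student: Which bonds change when these two molecules react, and how?

Tutor: Begin with the ring of atoms in which the bonds change: it has five atoms, O7, N8, C3, C2 and C9. Here is the reaction as drawn, with those atoms labelled: `C1C[N+:8]([O-:7])=[CH:3]C1.C/[CH:9]=[CH:2]/[N+](=O)[O-]>>C[C@H:9]1[O:7][N:8]2CCC[C@@H:3]2[C@@H:2]1[N+](=O)[O-]`. As drawn, from left to right, this step is a 1,3-dipolar cycloaddition of a nitrone to an alkene. Throughout, bond orders are Wiberg bond orders in the IAO basis.

Three of the five atoms come from `[O-:7][N+:8]1=[CH:3]CCC1`. There N8 carries a positive formal charge and O7 a negative one, and N8 is doubly bonded to C3, a carbon with one hydrogen. N8 and C3 are also members of a ring closed by three methylene groups. The other two atoms come from `C/[CH:9]=[CH:2]/[N+](=O)[O-]`. C9 and C2 share a double bond; C9 carries a methyl group, and C2 carries the nitro group.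

Reading across the arrow, two bonds form: C3-C2 and O7-C9. Each of them joins one partner to the other, so the five atoms close into a new ring. C3-N8 drops to a single bond, and C2-C9 drops to a single bond. O7 stays on N8, and in the drawing of `C[C@H:9]1[O:7][N:8]2CCC[C@@H:3]2[C@@H:2]1[N+](=O)[O-]` the new ring shares C3-N8 with the old one. C9, C3 and C2 each end up with four different neighbours, and the product is drawn with a defined configuration at all three.

The transition state of this path is the endo one, with the nitro group as the reference group. The path runs in one stage. For the energies, the level is B3LYP-D3(BJ)/def2-SVP in the gas phase, the energies are given in electronic energy and a barrier is counted from the complex of the two partners, unless something else is named.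

Watch C3-C2 and O7-C9 on the climb. The point at 49% of the stretch of the path in which the bonds change has an electronic energy at B3LYP-D3(BJ)/def2-SVP in the gas phase of 10.9 kcal/mol above the complex of the two partners, with 2.32 Å for C3-C2 (bond order 0.27), 1.86 Å for O7-C9 (0.49).

Where does the transition state lie? The transition state is reached at 53% of the stretch of the path in which the bonds change.

How far have the two forming bonds come at that point? The two forming bonds have made 44% of their change in bond order at the transition state, on average: by that measure (under 40% early, over 60% late) it is central; where it lies on the way, in per cent of the stretch, is another measure.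

How high is that transition state? The computed climb comes out as an 11.0 kcal/mol barrier in electronic energy above the complex of the two partners at B3LYP-D3(BJ)/def2-SVP in the gas phase, with an 11.8 kcal/mol barrier in electronic energy above the complex of the two partners at ωB97M-V/def2-TZVP//B3LYP-D3(BJ)/def2-SVP in the gas phase right beside it.

Past the transition state, look again at C3-C2 and O7-C9. The point at 75% of the stretch of the path in which the bonds change has an electronic energy at B3LYP-D3(BJ)/def2-SVP in the gas phase of 5.6 kcal/mol above the complex of the two partners, with 2.03 Å for C3-C2 (bond order 0.58), 1.57 Å for O7-C9 (0.79). From the point at 75% of that stretch the energy has 19.1 kcal/mol yet to fall to the minimum at the product end of the path. The calculation gives a reaction energy of -13.5 kcal/mol in electronic energy between the minima at the two ends of the path at B3LYP-D3(BJ)/def2-SVP in the gas phase.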